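One bond has to form and two have to break in `CC[C@@:5]1([Se@:9](C)=[O:8])CCCC[CH2:3]1>>CC[C:5]1=[CH:3]CCCC1.C[Se:9][OH:8]`. H3-O8 forms, while H3-C3 and C5-Se9 break. C3-C5 rises to a double bond, and O8-Se9 drops to a single bond.

Reading the drawing as somebody who wants that ring alkene, the left side is a six-membered carbocycle. C5 carries the ethyl group and Se9, and Se9 carries O8 and a methyl group. C3 is the ring neighbour of C5 and holds H3. O8 takes H3 from C3, and Se9 leaves C5 with its oxygen and its methyl group. The right side shows the ring with the ethyl group still on C5, plus a separate selenium molecule in which O8 now carries the former H3.

The step drawn here, read from left to right, is a selenoxide syn elimination.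

The saddle point and the minima on both sides were optimised at B3LYP-D3(BJ)/def2-SVP, and every other level here is a single point on those geometries. For anyone planning around a computed barrier, the open questions are plain. How high is the barrier at each level? How far does it differ from the geometry's own level, and in which direction? Where do the two sides of the step stand relative to each other?

Energies are given in electronic energy at B3LYP-D3(BJ)/def2-SVP in the gas phase and a barrier is counted from the reactant at its lowest located minimum, unless something else is named.

Start with the shifts. The first swap changes the basis set, and going from B3LYP-D3(BJ)/def2-SVP to B3LYP/6-31G(d)//B3LYP-D3(BJ)/def2-SVP, in electronic energy in the gas phase, raises the barrier, counted from the reactant at its lowest located minimum, by 2.0 kcal/mol (this shift includes the effect of dropping the dispersion correction). The next level keeps that basis set, and going from B3LYP-D3(BJ)/def2-SVP to B3LYP-D3(BJ)/6-31G(d)//B3LYP-D3(BJ)/def2-SVP, in electronic energy in the gas phase, raises the barrier, counted from the reactant at its lowest located minimum, by 2.5 kcal/mol. A third level on the same basis set brings in another density functional, and going from B3LYP-D3(BJ)/def2-SVP to M06-2X/6-31G(d)//B3LYP-D3(BJ)/def2-SVP, in electronic energy in the gas phase, raises the barrier, counted from the reactant at its lowest located minimum, by 7.0 kcal/mol. The final level changes density functional and basis set at once, and going from B3LYP-D3(BJ)/def2-SVP to PBE0-D3(BJ)/def2-TZVP//B3LYP-D3(BJ)/def2-SVP, in electronic energy in the gas phase, raises the barrier, counted from the reactant at its lowest located minimum, by 5.7 kcal/mol.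

Turning from the shifts to the heights, with the saddle point and the minima on both sides kept as optimised at B3LYP-D3(BJ)/def2-SVP, the barrier in electronic energy above the reactant at its lowest located minimum in the gas phase comes to 18.3 kcal/mol at B3LYP-D3(BJ)/def2-SVP, 20.3 kcal/mol at B3LYP/6-31G(d), 20.8 kcal/mol at B3LYP-D3(BJ)/6-31G(d), 25.3 kcal/mol at M06-2X/6-31G(d) and 24.0 kcal/mol at PBE0-D3(BJ)/def2-TZVP.

Now the balance between the starting selenium compound and the two separated products. The geometry's own level gives a reaction energy of 0.7 kcal/mol at B3LYP-D3(BJ)/def2-SVP in the gas phase, in electronic energy, between the separate, relaxed molecules of the two sides. The first two single points give a reaction energy of -7.9 kcal/mol at B3LYP/6-31G(d)//B3LYP-D3(BJ)/def2-SVP in the gas phase, in electronic energy, between the separate, relaxed molecules of the two sides and a reaction energy of 3.1 kcal/mol at B3LYP-D3(BJ)/6-31G(d)//B3LYP-D3(BJ)/def2-SVP in the gas phase, in electronic energy, between the separate, relaxed molecules of the two sides. The third comes to a reaction energy of -0.3 kcal/mol at M06-2X/6-31G(d)//B3LYP-D3(BJ)/def2-SVP in the gas phase, in electronic energy, between the separate, relaxed molecules of the two sides. The final one comes to a reaction energy of 4.1 kcal/mol at PBE0-D3(BJ)/def2-TZVP//B3LYP-D3(BJ)/def2-SVP in the gas phase, in electronic energy, between the separate, relaxed molecules of the two sides.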